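The bonds that have to be made and broken can be read from the labelled reaction `C[S@@:9](=[O:2])[CH2:3][CH2:7]c1cccc(C#N)c1>>C[S:9][OH:2].N#Cc1cccc([CH:7]=[CH2:3])c1`. As drawn, from left to right, this step is a sulfoxide syn elimination. H7-O2 forms, while H7-C7 and C3-S9 break. H7 passes from C7 to O2. C7-C3 rises to a double bond. The reactant is a sulfoxide in which S9 carries a methyl group, O2 and the methylene carbon C3, with its configuration drawn at sulfur. C3 is joined to C7, another methylene carbon, and C7 stands directly on a benzene ring. That ring bears a cyano group meta to C7. C7 has two hydrogens as drawn, and H7 is the one named as leaving. The sulfur product is methanesulfenic acid, in which S9 is bonded to its methyl group and to O2, and O2 carries the former H7. The sulfur-oxygen link is drawn double in the reactant and single in this product, and S9 bears no configuration mark there. The other product is a styrene with the cyano group meta to the vinyl group, where C7 is the ring-bound vinyl carbon and C3 the methylene end. Every structure stays as optimised in the gas phase; a solvent model changes the energy alone; barriers are told in electronic energy, at B3LYP-D3(BJ)/def2-SVP; as its zero a barrier has the reactant at its lowest located minimum. This step's barrier stands at 23.1 kcal/mol in the gas phase and at 25.2 kcal/mol in a conductor-like polarizable continuum model of acetonitrile; the shift with the change of medium is +2.1 kcal/mol. Among the steps counted for the class, 106 in all, the barrier shifts by a median of +2.0 kcal/mol, in eight of ten steps by +0.8 kcal/mol to +3.0 kcal/mol; this step is one of the counted; it lies within that span. If a further step of this class is in question, the estimate of the barrier in the conductor-like model of acetonitrile is the value in the gas phase plus 2.0 kcal/mol, the margin being 1.2 kcal/mol, the farthest that the span runs from its median; what the margin covers is the shift's spread among the counted steps, not a model's error; the margin of this class is larger than half of its median shift (1.2 kcal/mol against 2.0 kcal/mol): in eight of ten counted steps the barrier shifts the same way, by +0.8 kcal/mol at one end and +3.0 kcal/mol at the other. For the step at hand, 23.1 kcal/mol plus 2.0 kcal/mol gives 25.1 kcal/mol; in the conductor-like model of acetonitrile the calculation finds 25.2 kcal/mol, so that 0.1 kcal/mol lies between the two, inside the margin; the barrier in the gas phase, left as it is, lies 2.1 kcal/mol from the value computed in the conductor-like model of acetonitrile. This step's gas-phase barrier is better taken from ωB97M-V/def2-TZVP, which on the same geometries gives 33.8 kcal/mol.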